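`CC(=O)[C:8]#[N+:3][O-:9].c1coc([CH:1]=[CH2:6])c1`

Two bonds have to be made, C8-C6 and O9-C1, with the labels as in `CC(=O)[C:8]#[N+:3][O-:9].c1coc([CH:1]=[CH2:6])c1>>CC(=O)[C:8]1=[N:3][O:9][C@H:1](c2ccco2)[CH2:6]1`. The step drawn here, read from left to right, is a 1,3-dipolar cycloaddition of a nitrile oxide to an alkene. On the left, `CC(=O)[C:8]#[N+:3][O-:9]` is the nitrile oxide: C8 is triple-bonded to N3, N3 carries the formal plus charge, and O9, bonded to N3, carries the formal minus charge. An acetyl group sits on C8, with its ketone carbon bonded directly to C8. The partner, `[CH2:6]=[CH:1]c1ccco1`, is a furan with a vinyl group on the ring carbon next to the ring oxygen. In that vinyl group, C1 is bonded to the furan and bears one hydrogen, C6 is the methylene end, and C6-C1 is the double bond. On the right stands one molecule, `CC(=O)[C:8]1=[N:3][O:9][C@H:1](c2ccco2)[CH2:6]1`, an isoxazoline whose five-membered ring runs C8, N3, O9, C1, C6. The new C8-C6 bond joins the nitrile oxide carbon to the methylene end, and the new O9-C1 bond joins the oxygen to the carbon bearing the furan. C8-N3 is a double bond in the product, and C6-C1 is a single bond. No connection between atoms is gone from the drawing, and the product has no formal charges on N3 or O9. C1 is drawn with a defined configuration in the product. One set of geometries, optimised at B3LYP-D3(BJ)/def2-SVP, serves both levels; reaction energies are differences between the separate, relaxed molecules of the two sides; electronic energies in the gas phase are used throughout. This step's reaction energy reads -37.4 kcal/mol at B3LYP/def2-SVP and -43.2 kcal/mol at B3LYP-D3(BJ)/def2-SVP; the shift is -5.8 kcal/mol. Within the class, over 1,539 counted steps, the same change of level shifts the reaction energy by -7.3 kcal/mol in the median, by -8.8 kcal/mol to -5.9 kcal/mol in eight of ten; among those counted, this step lies over that span. Given a further step of the class, the reaction energy at B3LYP-D3(BJ)/def2-SVP is estimated as the one at B3LYP/def2-SVP less 7.3 kcal/mol, allowing 1.5 kcal/mol, that span's farthest reach from its median; such a margin covers the move from one level to the other and says nothing of the error left at the second. On this step: -37.4 kcal/mol less 7.3 kcal/mol gives -44.7 kcal/mol; the value computed at B3LYP-D3(BJ)/def2-SVP is -43.2 kcal/mol; 1.5 kcal/mol apart, inside the margin; a step beyond the span's end nearer the median can still lie inside the margin, which is the span's longer side. For steps of this kind the more reliable ωB97M-V/def2-TZVP puts the reaction energy about 7 kcal/mol lower than B3LYP-D3(BJ)/def2-SVP does, which would make it about -50 kcal/mol for this step.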